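In `CC(C)[C:5]1=[CH:9][C@H:3](C)[S:1](=O)(=O)[CH2:7]1>>CC(C)[C:5](/[CH:9]=[CH:3]/C)=[CH2:7].O=[S:1]=O`, C3 carries a methyl group and one hydrogen, C7 carries two hydrogens, C5 carries an isopropyl group, C9 carries one hydrogen, and S1 carries two oxygens. As drawn, from left to right, this step is a cheletropic loss of sulfur dioxide from a 3-sulfolene to a diene.

The reactant is a five-membered ring of S1, C3, C9, C5 and C7, with its one ring double bond between C5 and C9. S1 is joined to four atoms: C3, C7 and the two oxygens. C3 is the one stereocentre of the reactant, and the drawing fixes its configuration. C5 bears no hydrogen: its three neighbours are C7, C9 and the central carbon of the isopropyl group. C9 lies between C3 and C5, so the methyl group and the isopropyl group stand on ring atoms one carbon apart. Each of the two carbons bound to sulfur has one of the two alkene carbons as its neighbour.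

In this step C3-S1 breaks and C7-S1 breaks. The ring opens, and S1 leaves with its two oxygens as `O=[S:1]=O`. In the same step, C3-C9 rises to a double bond, C5-C7 rises to a double bond, and C9-C5 drops to a single bond. No bond of the methyl group or the isopropyl group stands among those that change. The drawn structures give the two ends of the step alone, and the sequence of the two cleavages at S1 stands in neither of them.

What is new in `[CH2:7]=[C:5](/[CH:9]=[CH:3]/C)C(C)C` is an open chain in place of the ring: the double bond C3-C9 is drawn trans, C7 is a methylene end, and C3, now without a stereocentre, bears the methyl group and one hydrogen.

Counted from the reactant at its lowest located minimum; in this class one molecule passes through the saddle point; all at B3LYP-D3(BJ)/def2-SVP in the gas phase, the geometries and harmonic frequencies too. Added here is the change in zero-point energy, the energy that a molecule's vibrations keep even at absolute zero. 19.5 kcal/mol in electronic energy, 17.4 kcal/mol with zero-point energy: a correction of -2.1 kcal/mol. Over 488 counted reactions of the class: a median of -2.0 kcal/mol, -2.2 kcal/mol to -1.7 kcal/mol for four in five. Among these reactions a correction of -2.0 kcal/mol brought the electronic barrier to the one with zero-point energy, within a margin of 0.3 kcal/mol, in at least four cases in five. 19.5 kcal/mol less 2.0 kcal/mol leaves 17.5 kcal/mol; computed: 17.4 kcal/mol; the gap, 0.1 kcal/mol, lies inside the margin. B3LYP-D3(BJ)/def2-SVP puts this step's electronic barrier too low: on the same geometries ωB97M-V/def2-TZVP gives 33.6 kcal/mol.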